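`C[C:2]1=[CH:3][CH:4]=[CH:1]C1.O=C[C:8](Cl)=[CH2:9]`

Notes to self on the ring where the bonds change: at the saddle point the reacting atoms C1, C4, C3, C2, C8 and C9 close a ring of six, in the exo arrangement, with the aldehyde carbonyl group s-cis to the reacting double bond beside it. The diene is `C[C:2]1=[CH:3][CH:4]=[CH:1]C1`, a five-membered carbocycle with a methyl group on C2. Its partner is `[CH2:9]=[C:8](Cl)C=O`, where C8 carries both the chlorine and the aldehyde group and C9 is the plain methylene end. Full labelled equation for later: `C[C:2]1=[CH:3][CH:4]=[CH:1]C1.O=C[C:8](Cl)=[CH2:9]>>C[C@:2]12C[C@H:1]([CH:4]=[CH:3]1)[CH2:9][C@@:8]2(Cl)C=O`.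

Reading the drawing: C2-C8 forms and C1-C9 forms, which are the two new bonds. C2-C3 drops to a single bond, C4-C1 drops to a single bond, C8-C9 drops to a single bond, and C3-C4 rises to a double bond. The product `C[C@@:2]12[CH:3]=[CH:4][C@@H:1](C1)[CH2:9][C@@:8]2(Cl)C=O` is bicyclic, and the methyl-bearing C2 is now joined to the chlorine-bearing C8.

The saddle point and the minima on both sides were optimised at B3LYP-D3(BJ)/def2-SVP. Every other level is a single point on those same structures. Questions to keep open: how high is the barrier at each level? How does the reaction energy come out at each? And which way, and by how much, is each level shifted against the level of the geometries?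

Convention before any energy: barriers are counted from the separated molecules; unless something else is named they are given in electronic energy, in the gas phase, at B3LYP-D3(BJ)/def2-SVP.

Barriers, going through the levels by name. The geometry's own level has a barrier in electronic energy above the separated molecules at B3LYP-D3(BJ)/def2-SVP in the gas phase that comes to 1.0 kcal/mol. With the dispersion correction left out of the name I get a barrier in electronic energy above the separated molecules at B3LYP/def2-SVP//B3LYP-D3(BJ)/def2-SVP in the gas phase that comes to 11.7 kcal/mol. The other small basis set yields a barrier in electronic energy above the separated molecules at B3LYP-D3(BJ)/6-31G(d)//B3LYP-D3(BJ)/def2-SVP in the gas phase that comes to 0.7 kcal/mol. Next in the list is a barrier in electronic energy above the separated molecules at PBE0-D3(BJ)/def2-TZVP//B3LYP-D3(BJ)/def2-SVP in the gas phase that comes to 2.1 kcal/mol. The remaining entry is a barrier in electronic energy above the separated molecules at ωB97X-D/def2-TZVP//B3LYP-D3(BJ)/def2-SVP in the gas phase that comes to 9.4 kcal/mol.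

Reaction energies, same order. The calculation finds a -28.6 kcal/mol reaction energy in electronic energy between the separate, relaxed molecules of the two sides at B3LYP-D3(BJ)/def2-SVP in the gas phase. Then come a -17.5 kcal/mol reaction energy in electronic energy between the separate, relaxed molecules of the two sides at B3LYP/def2-SVP//B3LYP-D3(BJ)/def2-SVP in the gas phase and a -28.7 kcal/mol reaction energy in electronic energy between the separate, relaxed molecules of the two sides at B3LYP-D3(BJ)/6-31G(d)//B3LYP-D3(BJ)/def2-SVP in the gas phase. The two triple-zeta single points have a -32.1 kcal/mol reaction energy in electronic energy between the separate, relaxed molecules of the two sides at PBE0-D3(BJ)/def2-TZVP//B3LYP-D3(BJ)/def2-SVP in the gas phase and a -28.0 kcal/mol reaction energy in electronic energy between the separate, relaxed molecules of the two sides at ωB97X-D/def2-TZVP//B3LYP-D3(BJ)/def2-SVP in the gas phase.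

Now the shifts of the barrier, same order again. In electronic energy in the gas phase, the change from B3LYP-D3(BJ)/def2-SVP to B3LYP/def2-SVP//B3LYP-D3(BJ)/def2-SVP raises the barrier, counted from the separated molecules, by 10.7 kcal/mol. In electronic energy in the gas phase, the change from B3LYP-D3(BJ)/def2-SVP to B3LYP-D3(BJ)/6-31G(d)//B3LYP-D3(BJ)/def2-SVP moves the barrier, counted from the separated molecules, by 0.3 kcal/mol, which counts as about the same. In electronic energy in the gas phase, the change from B3LYP-D3(BJ)/def2-SVP to PBE0-D3(BJ)/def2-TZVP//B3LYP-D3(BJ)/def2-SVP raises the barrier, counted from the separated molecules, by 1.1 kcal/mol. In electronic energy in the gas phase, the change from B3LYP-D3(BJ)/def2-SVP to ωB97X-D/def2-TZVP//B3LYP-D3(BJ)/def2-SVP raises the barrier, counted from the separated molecules, by 8.4 kcal/mol.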